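The bonds that have to be made and broken in `[H]/N=C\[C:7](=C)[C:5](=[CH2:8])[NH2:1]>>[H]/N=C\[C:7](=C)[CH2:8][C-:5]=[NH2+:1]` are these: C7-C8 forms and C5-C7 breaks. By its class are meant the steps of two public data sets, computed anew, that share its pattern of bonds formed, broken and changed in order between the same elements.

What is the reactant? It is an open-chain, uncharged molecule with no ring, and its two carbon-carbon double bonds stand on either side of the bond between C5 and C7. The four labelled atoms are three carbons and one nitrogen. C5 has three neighbours: the amino nitrogen N1, the methylene end C8, held by a double bond, and C7. C7 also has three neighbours: C5, a second methylene end, unlabelled and held by a double bond, and the carbon of an imine group, whose nitrogen bears one hydrogen.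

Which part of the molecule changes its place? C7 keeps its unlabelled methylene end and its imine group on both sides of the reaction. The whole unit shifts from C5 to C8, the neighbouring carbon.

What happens around C5? C5-N1 rises to a double bond and C5-C8 drops to a single bond. N1 keeps its two hydrogens, and C8 keeps its two.

What is new in the product? In `[H]/N=C\[C:7](=C)[CH2:8][C-:5]=[NH2+:1]` the methylene carbon C8 stands between C7 and C5. C5 has two neighbours, C8 and N1, bears no hydrogen and carries a formal negative charge, and N1 carries a formal positive charge.

What do the reacting atoms form on the path between these two structures? At the saddle point three of the four labelled atoms, C5, C7 and C8, form a ring, and C5-N1 lies outside it.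

Counted from the minimum at the reactant end of the path: electronic energies, gas phase, geometries from B3LYP-D3(BJ)/def2-SVP throughout. This step's barrier reads 65.3 kcal/mol at M06-2X/def2-TZVP and 66.4 kcal/mol at ωB97M-V/def2-TZVP, a move by +1.1 kcal/mol. Among the 116 steps of its class computed alike the median move is -0.3 kcal/mol; between -1.1 kcal/mol and +0.6 kcal/mol lie eight of ten: this step lies over the upper end of that span. A small median move, -0.3 kcal/mol: what counts on a next step of this class computed alike is the allowance, 0.9 kcal/mol around the barrier at M06-2X/def2-TZVP with the median added: it held in eight of ten or more of these steps. For this step the sum is 65.0 kcal/mol and the barrier at ωB97M-V/def2-TZVP 66.4 kcal/mol: 1.4 kcal/mol apart, outside the allowance; with nothing added the two barriers lie 1.1 kcal/mol apart; this step is one of the 116 steps counted.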